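What can be read off the drawing, and what can it leave open? Take the step as drawn: `O=[C:3]1[CH:8]=[C:9](F)[C@@H:4]1F>>O=[C:3]=[CH:8]/[C:9](F)=[CH:4]/F`. C3 carries the carbonyl oxygen. C8, next to it, carries a hydrogen and is joined by the ring double bond to C9. C9 carries one fluorine. C4 stands between C9 and C3 and carries the second fluorine and a hydrogen. The ring on the left has four members. The right side shows an open chain, in which C3 keeps its oxygen and the two fluorines stay on C9 and C4.

Which bonds have to change? C3-C4 breaks. C3-C8 rises to a double bond, and C9-C4 rises to a double bond. C8-C9 drops to a single bond.

As drawn, from left to right, this step is an electrocyclic ring opening of a cyclobutenone to a vinylketene.

The drawing gives neither heights nor timing, and those are the things that have to be known. What would a forecaster expect from these structures alone? The forecaster reasoned that C4 would rotate while C3-C4 lengthened. The forecaster argued that the fluorine on C4 would swing outward and away from the forming diene. The forecaster thought that its lone pairs would then donate into the developing vacancy and ease the barrier. The fluorine on C9 was thought to tune the alkene and to leave the barrier largely alone. The forecaster concluded that one definite figure could be named for the barrier. The forecaster expected a step close to thermoneutral and somewhat endothermic, and it inferred that the transition state should sit roughly midway along the stretching and rotation. The forecaster pictured bond breaking, rotation and the reorganisation of the pi system as one concerted process, and it expected a single transition state and a smooth profile with no intermediate shoulder.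

All of this is expectation, and each part of it can be checked. Before any height is quoted, its terms need fixing: barriers are counted from the minimum at the reactant end of the path; unless something else is named they are given in electronic energy, in the gas phase, at B3LYP-D3(BJ)/def2-SVP. For the bonds, charges are IAO charges and bond orders are Wiberg bond orders in the IAO basis.

The bond to watch is C3-C4, the ring bond between the carbonyl carbon and the carbon that bears a fluorine and a hydrogen. Where do these two atoms stand at the low end of the stretch in which the bonds change, and what does the molecule cost there? 1% into the stretch of the path in which the bonds change, the electronic energy at B3LYP-D3(BJ)/def2-SVP in the gas phase stands at 5.5 kcal/mol above the minimum at the reactant end of the path; C3-C4 is 1.64 Å long (bond order 0.83).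

One point says nothing about the top of the path. Where does the transition state lie? The transition state comes at 57% of the stretch of the path in which the bonds change. How does C3-C4 stand at that place? 57% into the stretch of the path in which the bonds change, the electronic energy at B3LYP-D3(BJ)/def2-SVP in the gas phase stands at 20.5 kcal/mol above the minimum at the reactant end of the path; C3-C4 is 2.10 Å long (bond order 0.40). At 57% of that stretch the path is not yet at its end: the energy there lies 21.8 kcal/mol above the minimum at the product end of the path. The step has a reaction energy of -1.3 kcal/mol in electronic energy between the minima at the two ends of the path at B3LYP-D3(BJ)/def2-SVP in the gas phase.

How high is the climb, and can one level alone be trusted to say? The calculation arrives at a barrier in electronic energy above the minimum at the reactant end of the path at B3LYP-D3(BJ)/def2-SVP in the gas phase that comes to 20.5 kcal/mol. Beside it stands a barrier in electronic energy above the minimum at the reactant end of the path at ωB97M-V/def2-TZVP//B3LYP-D3(BJ)/def2-SVP in the gas phase that comes to 24.2 kcal/mol. The blind forecast of 24.0 kcal/mol for the barrier in electronic energy above the minimum at the reactant end of the path at B3LYP-D3(BJ)/def2-SVP in the gas phase lies 3.5 kcal/mol over the calculated value.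

A height alone leaves the place of the saddle point among the bond changes open. What has to be asked now is how far the breaking bond has come by then. C3-C4 reaches half of its change at 52% of the stretch of the path in which the bonds change. On the position of the saddle point, the blind forecast that the transition state would be central holds: judged by how far the bond changes have come, the transition state is central.

What remains to be checked is the shape of the path. The forecast that the path would run in one stage holds: along the path the bonds change in one stage.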